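Student's question: how far along its path does the saddle point of this step lie, and does this step go with its class?

We begin at the reactant end of the path, before any bond has started to change, which is the left side of this drawing: `CN(C)[C:3]([O:4][CH2:6][C:2](c1ccccc1)=[CH2:9])=[S:7]>>CN(C)[C:3](=[O:4])[S:7][CH2:9][C:2](c1ccccc1)=[CH2:6]`. The step drawn here, read from left to right, is a concerted [3,3] rearrangement of an O-allylic thiono compound to the S-allylic thiolo compound.

Look at C3 in the left-hand structure. It carries three groups: a dimethylamino group through its nitrogen, S7 through a double bond, and O4 through a single bond. O4 is bonded in turn to the methylene carbon C6, and C6 is bonded to C2. C2 bears a phenyl group and a double bond to the terminal methylene carbon C9. Walk along that chain and you meet S7, C3, O4, C6, C2 and C9, six atoms in all. These are the reacting atoms, and the two ends of the chain, S7 and C9, share no bond in the reactant.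

Now go to the right-hand structure and compare atom by atom. S7 is now bonded to C9, so S7-C9 forms. O4 has parted from C6, so O4-C6 breaks. That makes one bond that forms and one that breaks. Between them the drawing changes as well: S7-C3 drops to a single bond, C3-O4 rises to a double bond, C2-C9 drops to a single bond, and C6-C2 rises to a double bond. C6 starts as a methylene carbon bonded to oxygen and ends as the terminal methylene carbon. C9 makes the opposite exchange, from terminal methylene carbon to a methylene carbon bonded to sulfur.

Next, see what stays in place at the reacting atoms. The dimethylamino group sits on C3 in both structures, and the phenyl group sits on C2 in both structures. C6 and C9 bear two hydrogens each at both ends, and no other group. S7 and O4 carry no substituent of their own beyond the bonds already named.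

At the saddle point the six reacting atoms form a ring, and its shape is a chair.

How far a bond has come means the share that it has made of its change in Wiberg bond order between the path's two ends; energies are electronic, at B3LYP-D3(BJ)/def2-SVP, in the gas phase, counted from the minimum at the reactant end of the path. The barrier comes to 27.5 kcal/mol, the reaction energy to -10.9 kcal/mol. The saddle point in numbers: S7-C9 2.55 Å (bond order 0.33) and O4-C6 1.87 Å (bond order 0.45). The 205 steps of its class, computed alike, have a median of 42% for how far the two forming and breaking bonds have come at the saddle point, and eight of ten lie between 40% and 44%; here it is 42% on the mean: this step lies inside that span. Up to a reaction energy of -11.7 kcal/mol, their median, these steps make up the more downhill half, with saddle points at a median of 41%; the other half at 43%: 2 points apart, the more downhill half the less far along, but step by step the tie is weak (a correlation of +0.47 between reaction energy and progress; under +0.50): in this class the two halves do not part clearly; this step is of the less downhill half. Its class beside two others computed alike, in the order of their median reaction energies; each gives that median and the median of how far the bonds have come at the saddle points: a [2+2] cycloaddition of a ketene with an alkyne to a cyclobutenone, 54 steps: -40.7 kcal/mol, 36%; this step's class, 205 steps: -11.7 kcal/mol, 42%; a four-centre beta-elimination of a 2-substituted ethylsilane, 117 steps: -7.2 kcal/mol, 54%. Of every 100 steps of this step's class 0 have the bond in S7-C9's place further along at the saddle point, 77 the one in O4-C6's place, and in 23 the two are level or no call can be made; for this step no call can be made. Within 2 points of the median of this step's class: there lie eight of ten or more of its steps, and so much a next step of the class has to allow for.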